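`C[C:6](=[CH:1]/N)/[C:4](N)=[CH:2]\C`

Notes to self on the diene closure. The ring in which the bonds change has four atoms: C1, C6, C4, C2. In the reactant `C[C:6](=[CH:1]/N)/[C:4](N)=[CH:2]\C` these four carbons are a chain. C1 is doubly bonded to C6, C6 is singly bonded to C4, and C4 is doubly bonded to C2. C1 carries an amino group and a hydrogen, C6 carries a methyl group, C4 carries the other amino group, and C2 carries a methyl group and a hydrogen.

The product is `C[C@@:6]12[C@@H:1](N)[C@:4]1(N)[C@@H:2]2C`. Reading it off: C4-C1 forms and C6-C2 forms. These are the two cross links of the chain, each from a terminal carbon to the inner carbon of the other alkene. C6-C1 drops to a single bond, and C4-C2 drops to a single bond. The link between C6 and C4 stays single as drawn and ends up shared by two three-membered rings, so the product is a bicyclobutane skeleton with all four substituents still on their original carbons. Whole reaction for reference: `C[C:6](=[CH:1]/N)/[C:4](N)=[CH:2]\C>>C[C@@:6]12[C@@H:1](N)[C@:4]1(N)[C@@H:2]2C`.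

Questions I want answered along the path. How high is the barrier? Do the two new bonds close together or one after the other? Where in the stretch of bond change does the saddle point lie? Is there one stage or are there several?

Conventions, so I do not mix things up when I reread this: unless something else is named, an energy here is an electronic energy at B3LYP-D3(BJ)/def2-SVP in the gas phase, and a barrier is counted from the minimum at the reactant end of the path. Also, bond orders are Wiberg bond orders in the IAO basis and charges are IAO charges.

Start near the reactant end and look at the two cross-ring distances, C1 to C4 and C2 to C6. In the calculation, 25% into the stretch of the path in which the bonds change, the electronic energy at B3LYP-D3(BJ)/def2-SVP in the gas phase stands at 56.3 kcal/mol above the minimum at the reactant end of the path; C4-C1 is 2.03 Å long (bond order 0.23), C6-C2 is 2.44 Å long (0.18).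

That leaves the sequence question open in general terms. For the sequence as a whole, along the path C6-C2 lags behind C4-C1. To pin that down per bond, C4-C1 reaches half of its change at 40% of the stretch of the path in which the bonds change, and C6-C2 reaches half of its change at 56% of that stretch.

Next thing to locate is the top. On the computed path, the transition state comes at 61% of that stretch. On the shape of the profile, the path runs in one stage.

Now the height. The climb to the saddle point comes out as a 77.1 kcal/mol barrier in electronic energy above the minimum at the reactant end of the path at B3LYP-D3(BJ)/def2-SVP in the gas phase. A single-point check on the same geometries yields a 77.1 kcal/mol barrier in electronic energy above the minimum at the reactant end of the path at ωB97M-V/def2-TZVP//B3LYP-D3(BJ)/def2-SVP in the gas phase.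

Last, go to the product end and look again at the same two contacts, which by now are ring bonds of the bicyclic skeleton, and at where the energy stands there. At that end of the computed path, 98% into the stretch of the path in which the bonds change, the electronic energy at B3LYP-D3(BJ)/def2-SVP in the gas phase stands at 53.4 kcal/mol above the minimum at the reactant end of the path; C4-C1 is 1.53 Å long (bond order 0.89), C6-C2 is 1.59 Å long (0.88).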